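Both reactions join the same aldehyde, `O=CCC(F)F`, to a five-membered carbon ring with two double bonds, and both make the same bond changes, drawn here for one of the pair: `COC(=O)[C:5]1=[CH:6][CH:3]=[CH:4]C1.FC(F)C[CH:2]=[O:1]>>COC(=O)[C@:5]12C[C@H:4]([CH:3]=[CH:6]1)[C@H:2](CC(F)F)[O:1]2`. Two new bonds form, C4-C2 and C5-O1. C3-C6 rises to a double bond, while C6-C5, C4-C3 and C2-O1 each drop to a single bond. What differs is the one group on C5: `COC(=O)[C:5]1=[CH:6][CH:3]=[CH:4]C1` carries methoxycarbonyl there, and `C[C:5]1=[CH:6][CH:3]=[CH:4]C1` carries methyl. The group stands directly on a reacting atom, one that gains a bond. C4 carries no group in either member.

How high is the barrier in each member? Does the group make itself felt at C5-O1, the bond on its own atom, or at C4-C2, the bond at the other end? Where does the step end?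

For the energies, unless something else is named, an energy here is an electronic energy at ωB97M-V/def2-TZVP on geometries from B3LYP-D3(BJ)/def2-SVP in the gas phase and a barrier is counted from the separated molecules. From the methyl member to the methoxycarbonyl member the barrier in electronic energy above the separated molecules at ωB97M-V/def2-TZVP//B3LYP-D3(BJ)/def2-SVP in the gas phase goes up by 7.6 kcal/mol, from 14.5 kcal/mol to 22.1 kcal/mol.

Now the transition states, where the reacting atoms form a ring of six atoms in each member. That of the methoxycarbonyl member is endo and s-trans, with the oxygen of the non-reacting carbonyl group on the side of its bond to C5 away from the double bond C6-C5; that of the methyl member is endo. By bond order is meant the Wiberg bond order in the IAO basis, by charge the IAO charge, at B3LYP-D3(BJ)/def2-SVP.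

The bond on the substituted atom comes up for inspection: how far has C5-O1 moved in each member? The two members are about the same in the share of its change in bond order that C5-O1 has made, the charge on C4, the charge on C2 and the charge on O1, all at the transition state. The other new bond, C4-C2, is next. The share of its change in bond order that C4-C2 has made at the transition state of the methoxycarbonyl member, 60%, is larger than that at the transition state of the methyl member, 54%. Which of the two new bonds stands further along within each member? At the transition state of the methoxycarbonyl member, C5-O1 is less advanced than C4-C2; at the transition state of the methyl member, C5-O1 is less advanced than C4-C2. As for the place of the saddle point along the path, the transition state is central in both members.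

The atom that bears the group remains: what charge does C5 carry at the saddle point? The charge on C5 at the transition state of the methoxycarbonyl member, 0.09 e, is more negative than that at the transition state of the methyl member, 0.16 e.

The step ends in the bicyclic products `COC(=O)[C@@]12C=C[C@@H](C1)[C@H](CC(F)F)O2` and `C[C@@]12C=C[C@@H](C1)[C@H](CC(F)F)O2`. The reaction energy in electronic energy between the separate, relaxed molecules of the two sides at ωB97M-V/def2-TZVP//B3LYP-D3(BJ)/def2-SVP in the gas phase for the methyl member, -16.8 kcal/mol, is lower than that for the methoxycarbonyl member, -8.9 kcal/mol. The barriers stand side by side once more in a second calculation: the barrier in electronic energy above the separated molecules at B3LYP-D3(BJ)/def2-SVP in the gas phase for the methyl member, 11.5 kcal/mol, is lower than that for the methoxycarbonyl member, 17.8 kcal/mol.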